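Exam question: trace the step `CC(C)(C)[C:6](=[O:1])[N-:8][N+:4]#[C:2]c1cccc(C#N)c1>>CC(C)(C)[c:6]1[o:1][c:2](-c2cccc(C#N)c2)[n:4][n:8]1` along its path from the reactant end to the product end and name the height of its barrier.

The answer starts from the groups on the reacting atoms. C6 carries a tert-butyl group, is double-bonded to O1 and is bonded to N8, which bears a formal negative charge. N8 is bonded to N4, which bears a formal positive charge, and N4 is triple-bonded to C2. C2 carries a phenyl ring with a cyano group in the meta position.

As drawn, from left to right, this step is a ring closure of an N-acyl nitrile imine to a 1,3,4-oxadiazole.

The drawn product has a five-membered ring holding one oxygen and two nitrogens. The one bond that forms is C2-O1, between the carbon of the triple bond and the oxygen of the carbonyl group. In that ring O1 is bonded to C6 and C2, N8 to C6 and N4, and N4 to C2. No atom of the product is drawn with a formal charge. The tert-butyl group stays on C6 and the cyano-bearing phenyl ring stays on C2, so both substituents end up on the ring carbons flanking O1.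

For the energies that come next, unless something else is named, barriers are counted from the minimum at the reactant end of the path and given in electronic energy, in the gas phase, at B3LYP-D3(BJ)/def2-SVP. For the bonds, by bond order is meant the Wiberg bond order in the IAO basis. The path has a single stage.

The bond to look at along the climb is C2-O1. 25% into the stretch of the path in which the bonds change, the electronic energy at B3LYP-D3(BJ)/def2-SVP in the gas phase stands at 6.1 kcal/mol above the minimum at the reactant end of the path; C2-O1 is 2.35 Å long (bond order 0.18).

Where does the transition state lie? The transition state comes at 30% of the stretch of the path in which the bonds change.

How high does the energy stand there? The calculation gives a barrier of 6.2 kcal/mol at B3LYP-D3(BJ)/def2-SVP in the gas phase, in electronic energy, above the minimum at the reactant end of the path. Beside it stands a barrier of 4.6 kcal/mol at ωB97M-V/def2-TZVP//B3LYP-D3(BJ)/def2-SVP in the gas phase, in electronic energy, above the minimum at the reactant end of the path.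

How far has the bond change come at that point? Judged by how far the bond change has come at the transition state, 16% (under 40% early, over 60% late), the transition state is early; the per cent of the stretch says where it lies on the way, which is another measure.

At what point does C2-O1 reach the middle of its change? C2-O1 reaches half of its change at 63% of the stretch of the path in which the bonds change.

The same bond, C2-O1, is the one to read again further on. 99% into the stretch of the path in which the bonds change, the electronic energy at B3LYP-D3(BJ)/def2-SVP in the gas phase stands at 20.7 kcal/mol below the minimum at the reactant end of the path; C2-O1 is 1.44 Å long (bond order 1.01).

The point at 99% of that stretch is not the path's end: its energy stands 12.9 kcal/mol above the minimum at the product end of the path. The step has a -33.6 kcal/mol reaction energy at B3LYP-D3(BJ)/def2-SVP in the gas phase, in electronic energy, between the minima at the two ends of the path. This step's reaction energy is better taken from ωB97M-V/def2-TZVP, which on the same geometries gives -43.7 kcal/mol.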